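Notes to self on one change in a ring-forming step. Structures as drawn, with the 2-chlorophenyl member here: `C/[N+:2]([O-:4])=[CH:7]/c1ccccc1Cl.COC[C:3]#[CH:9]>>COC[C:3]1=[CH:9][O:4][N:2](C)[C@H:7]1c1ccccc1Cl`. And the 4-chlorophenyl member: `C/[N+:2]([O-:4])=[CH:7]/c1ccc(Cl)cc1.COC[C:3]#[CH:9]>>COC[C:3]1=[CH:9][O:4][N:2](C)[C@@H:7]1c1ccc(Cl)cc1`. In both, N2 carries a methyl group and O4, and C7 carries one hydrogen and the chlorophenyl ring. On the alkyne, C3 carries the methoxymethyl group and C9 is the terminal carbon. C7-C3 forms and O4-C9 forms, and the drawn product has a five-membered ring of C3, C9, O4, N2 and C7. The one change is the position of the chlorine. The aryl ring stands directly on C7, an atom that gains a bond, and the chlorine sits further off on that ring: on the carbon next to the attachment point in one member, opposite it in the other.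

From the structures, the ortho chlorine should pull slightly harder on C7 by induction. That would give the 2-chlorophenyl member a small electronic advantage. The forecaster reasoned that the same chlorine would press against the incoming alkyne at the transition state. The aryl ring should also have to twist further, at some loss of conjugation. The forecaster expected the remote para chlorine to do none of this. It judged the penalty to outweigh the electronic advantage, and it expected the 4-chlorophenyl member to have the lower barrier. It also guessed a size for the gap.

Here the level is ωB97M-V/def2-TZVP//B3LYP-D3(BJ)/def2-SVP in the gas phase, energies are told in electronic energy and a barrier is measured from the separated molecules, save where something else is named. The blind forecast that the 4-chlorophenyl member would have the lower barrier holds: the barrier in electronic energy above the separated molecules at ωB97M-V/def2-TZVP//B3LYP-D3(BJ)/def2-SVP in the gas phase for the 4-chlorophenyl member, 12.5 kcal/mol, is lower than that for the 2-chlorophenyl member, 13.8 kcal/mol. On the size of the gap, the blind forecast of 1.3 kcal/mol for the gap by which the 4-chlorophenyl member would lie below the other, both barriers taken in electronic energy above the separated molecules at ωB97M-V/def2-TZVP//B3LYP-D3(BJ)/def2-SVP in the gas phase, came out exactly right, which counts as a hit. Side by side, the barrier in electronic energy above the separated molecules at ωB97M-V/def2-TZVP//B3LYP-D3(BJ)/def2-SVP in the gas phase of the 2-chlorophenyl member lies 1.3 kcal/mol above that of the 4-chlorophenyl member.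

Now the transition states, where the reacting atoms form a ring of five atoms. The aryl ring stands on C7, and the bond to look at next is C7-C3. Here, C7-C3 at the transition state of the 2-chlorophenyl member, 2.25 Å, is longer than that bond at the transition state of the 4-chlorophenyl member, 2.21 Å. Both forming bonds, member by member: the 2-chlorophenyl member shows 2.25 Å for C7-C3 and 2.01 Å for O4-C9 at the transition state of the 2-chlorophenyl member, and the 4-chlorophenyl member shows 2.21 Å for C7-C3 and 2.02 Å for O4-C9 at the transition state of the 4-chlorophenyl member.

How evenly do the two new bonds come in? Bond orders are Wiberg bond orders in the IAO basis, at B3LYP-D3(BJ)/def2-SVP. In the calculation, O4-C9 and C7-C3 are about equally far along at the transition state of the 2-chlorophenyl member, and at the transition state of the 4-chlorophenyl member, O4-C9 and C7-C3 are about equally far along. The two members are about the same in the O4-C9 distance, the share of its change in bond order that C7-C3 has made and the share of its change in bond order that O4-C9 has made, all at the transition state. As for the place on the path, the transition state is early in both members.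

At the end of the step, the reaction energy in electronic energy between the separate, relaxed molecules of the two sides at ωB97M-V/def2-TZVP//B3LYP-D3(BJ)/def2-SVP in the gas phase for the 4-chlorophenyl member, -48.6 kcal/mol, and that for the 2-chlorophenyl member, -49.6 kcal/mol, are about the same.

One more look, at the geometry's own level: the barrier in electronic energy above the separated molecules at B3LYP-D3(BJ)/def2-SVP in the gas phase for the 2-chlorophenyl member, 9.0 kcal/mol, is higher than that for the 4-chlorophenyl member, 7.7 kcal/mol.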